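Start with the groups around the reacting atoms in `Cc1ccc(/[N:3]=[CH:1]/[C:6](C)=[N+:8]=[N-:9])cc1>>Cc1ccc(-[n:3]2[cH:1][c:6](C)[n:8][n:9]2)cc1`. The step drawn here, read from left to right, is a ring closure of an alpha-diazoimine to a 1,2,3-triazole. What do you have on the left? An open chain. N3 carries a para-tolyl group and is double-bonded to C1, and C1 carries one hydrogen. C1 is joined by a single bond to C6, which bears a methyl group and the diazo unit. In that unit N8 is the central nitrogen, with a formal positive charge, and N9 is the terminal nitrogen, with a formal negative charge. And what do you have on the right? A molecule with no formal charges, built on a five-membered ring of three nitrogens and two carbons. You can walk that ring as N3, C1, C6, N8, N9, and neither N8 nor N9 bears a group. Which bond is new? N3-N9, which joins the imine nitrogen to the terminal diazo nitrogen. Which bond is gone? None, as drawn. If you write the ring in a Kekulé form, with alternating single and double bonds, N3-C1 and C6-N8 drop to single bonds and C1-C6 rises to a double bond.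

The energies are electronic, in the gas phase; each reaction energy is taken between the minima at the two ends of the path; only the level of the energy changes: the geometries are those of B3LYP-D3(BJ)/def2-SVP. At B3LYP-D3(BJ)/def2-SVP this step's reaction energy is -21.5 kcal/mol; at ωB97M-V/def2-TZVP it is -26.7 kcal/mol; the shift is -5.2 kcal/mol. In this class, with 38 steps counted, the same change of level shifts the reaction energy by -5.1 kcal/mol in the median, by -5.4 kcal/mol to -4.7 kcal/mol in eight of ten; among those counted, this step lies inside that span. With a further step of this class in hand, the class's rule gives its reaction energy at ωB97M-V/def2-TZVP as the one at B3LYP-D3(BJ)/def2-SVP less 5.1 kcal/mol, with a margin of 0.4 kcal/mol, that span's farthest reach from its median; that margin is on the change of level alone. For this step the rule yields -21.5 kcal/mol less 5.1 kcal/mol, that is -26.6 kcal/mol, where ωB97M-V/def2-TZVP gives -26.7 kcal/mol, 0.1 kcal/mol away, inside the margin.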